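`N#C[C:3]([CH:7]=[CH2:2])=[CH2:4].C[C:9](c1ccccc1)=[S:6]`

Both reactions start from the same thioketone, `C[C:9](=[S:6])c1ccccc1`, where C9 carries a methyl group and a phenyl group and is double-bonded to S6. Both also use the same four-carbon chain, C4, C3, C7 and C2, with a double bond at each end of it. We can draw the cyano case whole: `N#C[C:3]([CH:7]=[CH2:2])=[CH2:4].C[C:9](c1ccccc1)=[S:6]>>C[C@:9]1(c2ccccc2)[CH2:4][C:3](C#N)=[CH:7][CH2:2][S:6]1`. Two bonds form, C4-C9 and C2-S6, and the product holds a ring of six atoms: C9, C4, C3, C7, C2 and S6. C9-S6 drops to a single bond, C4-C3 and C7-C2 drop to single bonds too, and C3-C7 rises to a double bond.

We change one thing, the group on C3. One diene, `[CH2:2]=[CH:7][C:3](=[CH2:4])C#N`, has a cyano group there, and the other, `[CH2:2]=[CH:7][C:3](=[CH2:4])OC`, has a methoxy group. C3 gains no new bond to the thioketone. It is bonded directly to C4, one end of a forming bond, and it stands two bonds away from C2. Our questions, then: how high is the barrier with each group? What charge sits on C4, right beside the change, and on S6, across the ring? Where does the step end?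

We begin with the energies, and the level is ωB97M-V/def2-TZVP//B3LYP-D3(BJ)/def2-SVP in the gas phase, the energies are given in electronic energy and a barrier is counted from the separated molecules, unless something else is named. In the calculation, going from the cyano member to the methoxy member lowers the barrier in electronic energy above the separated molecules at ωB97M-V/def2-TZVP//B3LYP-D3(BJ)/def2-SVP in the gas phase by 1.8 kcal/mol, from 12.9 kcal/mol to 11.1 kcal/mol.

We go on to the two transition states, with one convention to fix: charges are IAO charges and bond orders are Wiberg bond orders in the IAO basis, at B3LYP-D3(BJ)/def2-SVP. In each member the reacting atoms form a ring of six atoms, endo with phenyl as the reference group. As for the position on the path, the transition state is early in both members.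

We start with C4-C9, whose end C4 is bonded directly to C3. What charge sits on that atom? At the saddle point, the charge on C4 at the transition state of the cyano member, -0.25 e, is more positive than that at the transition state of the methoxy member, -0.33 e. Then comes C2-S6, at the other end of the chain. What charge sits on S6? Here the charge on S6 at the transition state of the methoxy member, -0.13 e, is more negative than that at the transition state of the cyano member, -0.06 e. For the pair of forming bonds and the atoms C2 and C9, the two members are about the same in the mean share of their change in bond order that the two forming bonds have made, the charge on C2, the charge on C9 and the synchronicity, all at the transition state.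

At the end of the step stand the two ring products, and the reaction energy in electronic energy between the separate, relaxed molecules of the two sides at ωB97M-V/def2-TZVP//B3LYP-D3(BJ)/def2-SVP in the gas phase for the methoxy member, -39.2 kcal/mol, is higher than that for the cyano member, -40.5 kcal/mol. The two barriers also have a second reading: the barrier in electronic energy above the separated molecules at B3LYP-D3(BJ)/def2-SVP in the gas phase for the cyano member, 6.2 kcal/mol, is higher than that for the methoxy member, 4.5 kcal/mol.

Does the charge on C4 at the transition state go along with the barrier in this pair?

In this pair the lower barrier in electronic energy above the separated molecules at ωB97M-V/def2-TZVP//B3LYP-D3(BJ)/def2-SVP in the gas phase goes with the more negative charge on C4 at the transition state.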